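`C[C:1](CCN(C(=O)c1ccccc1)C(=O)c1ccccc1)=[O:3].[IrH+:4]<-1<-2<-3<-45(<-[NH:7](CC[O:5]5)C)<-[c]5([c]1([c-]2(C)[c]3(C)[c]45C)C)C>>C[C@@H:1](CCN(C(=O)c1ccccc1)C(=O)c1ccccc1)[OH:3].[Ir+:4]1<-2<-3<-4<-5([N:7](CC[O:5]1)C)<-[c]1(C)[c-]2([c]5(C)[c]4([c]13C)C)C`

I begin at a benzene ring. Its carbonyl carbon sits on a nitrogen that carries a second benzoyl group. Two methylene groups lead from that nitrogen to C1, the ketone carbon, which holds O3 and a methyl group. Then I cross to the other molecule. N7 holds H7, a methyl group and a two-carbon chain that ends at O5. N7 and O5 both sit on Ir4, and that makes a five-membered ring. H4 sits on Ir4 too. At the start Ir4 holds pentamethylcyclopentadienyl and an amino alkoxide. A neural network potential named OrbMol v2 produced geometries and energies. The charges drawn on the metal and on its ring cancel, and the complex is neutral. The drawing shows a transfer of two hydrogens, one from iridium and one from nitrogen, to a carbonyl group. By the drawing, C1-H4 and O3-H7 form, and Ir4-H4 and N7-H7 break. This is one step of the cycle, from a complex taken as formed. At the start and at the end the two molecules form one complex.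

The forecaster saw the drawing, the kind of step, the method and a note on the starting form, and no number. The forecaster reasoned that the electron-rich ring and the anionic O5 made H4 strongly hydridic, enough to offset a dialkyl ketone of modest electrophilicity, while the remote imide added only a slight inductive pull. H7 seemed less acidic than a proton on a sulfonyl-bearing nitrogen, yet still able to hold O3 in the starting complex and align a six-membered arrangement. The forecaster pictured one concerted, asynchronous step, with the hydride running ahead and the proton following late. The forecaster judged that this hydrogen bond would not be recovered as a lower barrier, and that the rigid chelate and the bending carbonyl pointed to a modest climb. The forecaster then weighed the strong new bonds to carbon and oxygen against the lost iridium hydride and the unsaturated metal, which the amido nitrogen and the alkoxide could feed, and judged the step mildly uphill. From all this, the forecaster expected a fairly central, slightly late saddle point.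

Now the calculation. OrbMol v2 imitates ωB97M-V/def2-TZVPD, and a small network trained at this level on like steps corrected its electronic energies. Zero-point energy is missing from the electronic energies, and a hydrogen moves in this step. Counting starts at the starting form, with gas-phase electronic energy. I find a 17.1 kcal/mol barrier. The barrier starts from a single arrangement and conformer of the partners, and a lower one is not ruled out. The forecast of 10.0 kcal/mol for the barrier ended up 7.1 kcal/mol too low. The step ends 2.7 kcal/mol above its start, and that leaves an activation barrier of 14.4 kcal/mol for the way back. For end minus start the guess came to 3.0 kcal/mol, 0.3 kcal/mol too high.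

I look at the hydride first. Ir4-H4 is 1.60 Å at the start and 2.02 Å at the saddle point. At the transition state C1-H4 is 1.19 Å, at the end 1.10 Å. The hydride still bridges metal and carbon at the transition state, nearer to carbon, while the proton is on the move. The angle Ir4-H4-C1 measures 151° in the transition state. For C1-H4 at the saddle point the guess was 1.55 Å, 0.36 Å too long. The forecast of 1.72 Å for Ir4-H4 in the transition structure ended up 0.30 Å too short. Then the proton. N7-H7 passes from 1.02 Å at the start to 1.13 Å in the transition structure. The saddle-point length of O3-H7 is left out, as the method fixes it less well. At the end O3-H7 is 0.98 Å. The carbonyl next. At the start O3-C1 is 1.22 Å, at the transition state 1.34 Å, at the end 1.42 Å. I finish on the chelate. Ir4-N7 is 2.16 Å at the start, 2.10 Å at the saddle point and 1.97 Å at the end, and Ir4-O5 is 2.06 Å at the start, 2.00 Å at the transition state and 1.96 Å at the end.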